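`CC(C)(C)[C@:2]1(C)[CH:5]=[CH:4][O:7]1>>CC(C)(C)/[C:2](C)=[CH:5]/[CH:4]=[O:7]`

`C[C@@:2]1(Oc2ccccc2)[CH:5]=[CH:4][O:7]1>>C/[C:2](Oc1ccccc1)=[CH:5]\[CH:4]=[O:7]`

The pair shown is made of two reactions of a single class: each time, from left to right as drawn, a four-electron ring opening of a 2H-oxete.

The tert-butyl member carries a tert-butyl group on C2 where the phenoxy member carries a phenoxy group, and that is the single change between the two drawings. On the left-hand side of each reaction stands one molecule with a four-membered ring made of C2, C5, C4 and O7. C2 in that ring also bears a methyl group and the changed group, and C4 and C5 are joined by a double bond. On the right-hand side stands one open-chain molecule, with O7 at the end of the chain as a carbonyl oxygen on C4. The O7-C2 bond is gone, and with it the ring. The right-hand side has two double bonds that the left-hand side lacks: C5-C2 and O7-C4. C4-C5 drops to a single bond. The changed group sits directly on C2, an atom whose bonds change, on both sides of both reactions. On the left, C2 is bonded to O7 and C5; on the right, C2 is double-bonded to C5. The tert-butyl group is joined to C2 through its central carbon, the phenoxy group through its own oxygen, which carries the benzene ring.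

Right-hand side less left-hand side, taken between the reactant and the product, each at its lowest located minimum: that is either member's reaction energy; what is compared throughout is the reaction energy at B3LYP-D3(BJ)/def2-SVP in the gas phase; lower means more negative or less positive, and a lower member is named only where the two differ by more than 1.0 kcal/mol; reactants and products keep the structures optimised at B3LYP-D3(BJ)/def2-SVP, where their harmonic frequencies are computed as well; in the zero-point-corrected energy each molecule's electronic energy is raised by the zero-point energy of its harmonic vibrations. For the reaction energy in electronic energy the calculation returns -25.8 kcal/mol for the tert-butyl member and -29.9 kcal/mol for the phenoxy member: a difference of 4.1 kcal/mol, and the phenoxy member lies lower. In the zero-point-corrected energy the tert-butyl member shows a reaction energy of -26.2 kcal/mol, the phenoxy member one of -30.0 kcal/mol, so that the phenoxy member lies 3.8 kcal/mol lower. The difference, the phenoxy member's reaction energy less the tert-butyl member's, is what a formal exchange would cost or give: the phenoxy member's reaction forwards together with the tert-butyl member's backwards. As the kind of energy changes, the tert-butyl member's reaction energy shifts by -0.4 kcal/mol, the phenoxy member's by -0.1 kcal/mol; the difference was -4.1 kcal/mol and becomes -3.8 kcal/mol: a change of 0.3 kcal/mol. From 263 reactions of this class 367 pairs were formed and counted: the median sizes are 0.5 kcal/mol for the shift of a reaction energy and 0.1 kcal/mol for the change of a difference; in eight pairs out of ten the change stays at 0.3 kcal/mol or less; a lower member can be named in electronic energy in 302 pairs: in the zero-point-corrected energy the same member is lower in 297, the other in none, and the call is too close in 5; the pairs counted for the class include this pair. Looking ahead to the next pair of this class, the difference in the zero-point-corrected energy can be put equal to the one in electronic energy, a rule that is off by 0.3 kcal/mol or less eight times out of ten; of the 302 ranked pairs the ranking survives in 297; for a single reaction energy the median shift is 0.5 kcal/mol: at least twice a difference's 0.1 kcal/mol; agreement between the two settings is counted; the accuracy of the harmonic treatment is a separate matter. For this pair the rule is off by 0.3 kcal/mol, a miss within the 0.3 kcal/mol that covers eight pairs in ten; and the phenoxy member keeps the lower reaction energy from electronic energy to the zero-point-corrected energy.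

How often such an estimate holds was counted on some computed cases of the class; for further cases it may hold less often.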